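Let us begin with what the forecaster has on the board. We give it the drawn structures, the bonds that change, the level, the medium and the question asked, and we hold back every number of the calculation. Here is what stands in front of it: `Fc1ccc([C:5]#[CH:9])cc1.C[BH:6]C>>C[B:6](C)/[CH:9]=[CH:5]/c1ccc(F)cc1`. As drawn, from left to right, this step is a hydroboration of an alkyne by a free monomeric borane, boron and hydrogen adding to one side over four centres. Partner A is `[CH:9]#[C:5]c1ccc(F)cc1`, which bears C5 and C9, and partner B is `C[BH:6]C`, which bears B6 and H6. In partner A, C5 and C9 share a triple bond; C9 is the terminal carbon and carries one hydrogen, while C5 bears the fluorinated ring. Partner B has two methyl groups on B6, and H6 is attached to the same boron. We can read off the drawing that C9-B6 forms, C5-H6 forms and B6-H6 breaks.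

Now the forecaster starts thinking. The forecaster reasoned that electrons should flow from the triple bond into the empty orbital on boron. It expected H6 to travel to C5 as a hydride-like hydrogen, while boron would reach for C9. The forecaster argued that the ring on C5 should ease the barrier by stabilising positive charge at that carbon, and that the two methyl groups on boron should raise it. It expected a low barrier above the complex of the two partners. The forecaster pictured an early transition state in which C9-B6 and C5-H6 would both still be long.

With that on the board, we open the calculation and go to the optimised saddle point, taking the bonds one at a time. The calculation places the boron and its carbon at a C9-B6 distance of 1.81 Å at the transition state. The forecast of 1.95 Å for C9-B6 was 0.14 Å too long, which counts as a hit. For scale, the path ends with a C9-B6 distance of 1.56 Å at the product end of the path. Over at the migrating hydrogen, the optimised structure has a C5-H6 distance of 1.95 Å at the transition state. The forecast of 1.60 Å for C5-H6 was 0.35 Å too short. At the end of the path we find a C5-H6 distance of 1.10 Å at the product end of the path. For the third bond we have a B6-H6 distance of 1.21 Å at the reactant end of the path and then a B6-H6 distance of 1.24 Å at the transition state.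

We want a second measure of these bonds. The bond orders are of Wiberg's kind, in the IAO basis and the charges are IAO charges, at B3LYP-D3(BJ)/def2-SVP. The saddle point carries a C9-B6 bond order of 0.50 at the transition state, a C5-H6 bond order of 0.08 and a B6-H6 bond order of 0.80. Between the two carbons of partner A we read a C9-C5 bond order of 2.28. Counted as progress, C9-B6 has made 45% of its change in bond order, C5-H6 has made 9% of its change in bond order and B6-H6 has made 17% of its change in bond order. The three forming and breaking bonds have made 23% of their change in bond order on average. Setting the bonds side by side, at the transition state, C5-H6 is less advanced than C9-B6, and at the transition state, C9-B6 is further along than B6-H6. The blind forecast that the transition state would be early holds: the saddle point is early. Along the whole path, the path runs in two stages through a single transition state, with no minimum between them.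

That leaves the energies, so let us fix our terms. What follows is electronic energy at M06-2X/def2-TZVP on geometries from B3LYP-D3(BJ)/def2-SVP in the gas phase wherever nothing else is named, with each barrier counted from the complex of the two partners. Reshaping each partner has its price. Partner A asks for 6.2 kcal/mol of electronic energy to distort partner A into its transition-state shape at B3LYP-D3(BJ)/def2-SVP in the gas phase. Partner B asks for 17.9 kcal/mol of electronic energy to distort partner B into its transition-state shape at B3LYP-D3(BJ)/def2-SVP in the gas phase. Against these stands an electronic interaction energy of -22.6 kcal/mol between the two distorted partners at the transition state at B3LYP-D3(BJ)/def2-SVP in the gas phase. Looking across the whole step, the two ends of the path are separated by a reaction energy of -45.6 kcal/mol in electronic energy between the minima at the two ends of the path at M06-2X/def2-TZVP//B3LYP-D3(BJ)/def2-SVP in the gas phase. What remains on the board is the climb from the complex to the saddle point. Keeping the structures of the saddle point and of the minima on both sides as B3LYP-D3(BJ)/def2-SVP gave them, the barrier in electronic energy above the complex of the two partners in the gas phase is 6.2 kcal/mol at B3LYP-D3(BJ)/def2-SVP, 8.2 kcal/mol at M06-2X/6-311+G(d,p), 0.4 kcal/mol at PBE0-D3(BJ)/def2-SVP, 8.4 kcal/mol at ωB97X-D/6-311+G(d,p) and 7.8 kcal/mol at M06-2X/def2-TZVP. The blind forecast of 12.0 kcal/mol for the barrier in electronic energy above the complex of the two partners at M06-2X/def2-TZVP//B3LYP-D3(BJ)/def2-SVP in the gas phase was 4.2 kcal/mol too high.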